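I begin with the drawn step: `c1(-c2[c:4]c(OC[CH:2]=[CH2:7])cc(c2)O)oc(-c2ccc(/C=C3\c4c(NC3=O)cc(cc4)Cl)cc2)nn1>>[c:4]12c(cc(cc2OC[CH:2][CH2:7]1)O)-c1nnc(-c2ccc(/C=C3/C(=O)Nc4c3ccc(c4)Cl)cc2)o1`. C4 is an aryl carbon with an open valence and no hydrogen. One ring neighbour of C4 carries the allyl ether oxygen. The other ring neighbour carries the five-membered ring with two nitrogens and one oxygen. A hydroxyl group sits on the same benzene ring. From the ether oxygen I trace a methylene, then C2, which is double-bonded to the terminal carbon C7. C2 bears one hydrogen and C7 bears two.

Now the bonds. C7-C4 forms. That is the one new bond, and no bond breaks outright. C7-C2 drops to a single bond. The product carries a new ring of six atoms, and the open valence sits on C2. What happens here is a closure of a six-membered ring by an aryl radical at an allyl group.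

How far apart are C7 and C4 at the transition state? And how much has the double bond changed there? I fix my reference for the double bond: the reactant has C7-C2 at 1.32 Å at the path's start. The transition state shows C7-C4 measuring 2.32 Å at the saddle, with C7-C2 at 1.35 Å in the transition structure. The product has C7-C4 at 1.52 Å at the end of the path, with C7-C2 measuring 1.48 Å at the product end.

Next question: how high is the climb? For the energies, gas-phase electronic energy is meant, measured from the path's first minimum. Behind both geometries and energies stands a neural network potential, OrbMol v2. For this closure I get a 4.7 kcal/mol barrier. Where does the step finish? I write down a reaction energy that comes to -38.5 kcal/mol from one end of the path to the other. The path began from one starting conformer. The potential approximates ωB97M-V in def2-TZVPD.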